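The forecaster thought at once of the two carbons bound to sulfur, and it reasoned that they should not behave alike. Here is what it had in front of it, and what you have in front of you now: `C[C:3]1=[CH:6][CH2:5][S:4](=O)(=O)[C@@H:2]1C>>C/[C:3]([CH:6]=[CH2:5])=[CH:2]\C.O=[S:4]=O`.

The step drawn here, read from left to right, is a cheletropic loss of sulfur dioxide from a 3-sulfolene to a diene.

Read the labels with me before we go on. The ring has five atoms, and you walk round it from S4 through C2, C3 and C6 to C5. C2 carries a methyl group and one hydrogen, while C5 is a plain methylene. C3 carries the second methyl group and is doubly bonded to C6. What has to change? C5-S4 and C2-S4 break, C3-C2 and C5-C6 gain double-bond character, and C6-C3 drops to a single bond. The sulfur departs with its two oxygens as `O=S=O`, and what remains is the diene `C=C/C(C)=C/C`.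

What did the forecaster make of this? It reasoned that six electrons would move in a cyclic array, so the step should be concerted. It judged that the methyl group on C2 would make that carbon the easier one to release. The forecaster expected C2-S4 to stretch considerably further than C5-S4. It also expected both bonds to be well stretched and still far from broken at the saddle point.

And the height of the climb? The forecaster assumed a barrier for the same ring without methyl groups, and it judged that the two methyl groups would trim that value slightly. The forecaster concluded that bond orders would stay substantial and that the diene would be only partly formed. That should place the transition state centrally on the path.

Now you can set the calculation against all of this. How high is the climb, then? One convention comes in here: barriers are counted from the minimum at the reactant end of the path; unless something else is named they are given in electronic energy, in the gas phase, at B3LYP-D3(BJ)/def2-SVP. For this step the calculation gives a barrier of 19.8 kcal/mol in electronic energy above the minimum at the reactant end of the path at B3LYP-D3(BJ)/def2-SVP in the gas phase. The blind forecast of 31.0 kcal/mol for the barrier in electronic energy above the minimum at the reactant end of the path at B3LYP-D3(BJ)/def2-SVP in the gas phase was 11.2 kcal/mol too high. The two ends of the path are separated by a reaction energy of 1.8 kcal/mol in electronic energy between the minima at the two ends of the path at B3LYP-D3(BJ)/def2-SVP in the gas phase. The path has a single stage.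

What about the geometry? The ring has C5-S4 at 1.84 Å at the reactant end of the path and C2-S4 at 1.85 Å. What does the methylene end do on the way up? The calculation has C5-S4 at 2.42 Å at the transition state. The forecast of 2.30 Å for C5-S4 was 0.12 Å too short, which counts as a hit. And the methyl-bearing end? There the optimised structure has C2-S4 at 2.17 Å. The forecast of 2.60 Å for C2-S4 was 0.43 Å too long. Put the two bonds side by side: C5-S4 at the transition state, 2.42 Å, is longer than C2-S4, 2.17 Å.

How far have the bonds changed by that point? One definition is needed for that: charges are IAO charges and bond orders are Wiberg bond orders in the IAO basis. The two bonds to sulfur show a bond order of 0.29 for C5-S4 at the transition state and a bond order of 0.42 for C2-S4. C5-S4 has covered 61% of the way to its product bond order, and C2-S4 has covered 46% of the way to its product bond order. In the carbon frame you find a bond order of 1.43 for C5-C6, a bond order of 1.27 for C3-C2 and a bond order of 1.46 for C6-C3. Sulfur itself carries 1.90 e on S4 at the reactant end of the path and 1.51 e on S4 at the transition state. The pair of breaking bonds comes with a synchronicity of 0.85 at the transition state. On average the two breaking bonds stand at 54% of their change in bond order at the transition state. The blind forecast that the transition state would be central holds: the saddle point is central. On the same geometries the more reliable ωB97M-V/def2-TZVP gives this step a barrier of 33.4 kcal/mol and a reaction energy of +15.8 kcal/mol.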